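`[H]/N=[C:6]1/CO[CH2:8][O:9]1`

An imino group sits on C6, and the ring oxygen O9 links C6 to C8 in the step drawn as `[H]/N=[C:6]1/CO[CH2:8][O:9]1>>[H]/N=[CH:6]/CO[CH:8]=[O:9]`. Sorted by what happens to the bonds, this step stands with steps that start from one molecule, from two public data sets, recomputed alike, in which likewise a carbon-hydrogen bond forms, a carbon-hydrogen bond breaks, a carbon-oxygen bond breaks and a carbon-oxygen single bond becomes a double bond. Of a structure only the changing bonds, and which of them have an atom in common, decide on membership; 9 non-hydrogen atoms is the largest member's size. The reactant is a five-membered ring that runs from C6 through O9, C8 and a second oxygen to a methylene carbon and back to C6. C6 carries the imino group by a double bond and bears no hydrogen. C8 stands between the two ring oxygens and bears two hydrogens, H8 and one other. No formal charge is drawn on any atom, and reactant and product are isomers. H8 passes from C8 to C6: C8-H8 breaks and C6-H8 forms. C6-O9 breaks, which opens the ring, and C8-O9 rises to a double bond. At the saddle point the reacting atoms C6, H8, C8 and O9 form a ring of four atoms. The product is an open chain. New in it are an imine carbon, C6, that bears H8, and a formate ester group, in which C8 holds O9 as its carbonyl oxygen. Electronic energies in the gas phase, barriers from the minimum at the reactant end of the path; both levels on geometries from B3LYP-D3(BJ)/def2-SVP. The barrier of this step: 80.8 kcal/mol at B3LYP-D3(BJ)/def2-SVP; 83.4 kcal/mol at ωB97M-V/def2-TZVP; the move, +2.6 kcal/mol. That move has a median of +2.5 kcal/mol in its class (64 steps computed alike) and runs from +1.3 kcal/mol to +4.9 kcal/mol in eight of ten: this step lies inside that span. An estimate for a next step of the class computed alike: its barrier at B3LYP-D3(BJ)/def2-SVP and the class's median on top, 2.4 kcal/mol either way, for the barrier at ωB97M-V/def2-TZVP; eight of ten or more of the counted steps bear that out. With nothing added this step's barriers at B3LYP-D3(BJ)/def2-SVP and at ωB97M-V/def2-TZVP lie 2.6 kcal/mol apart; with the median added the sum reads 83.3 kcal/mol and misses by 0.1 kcal/mol: within the allowance. This step is itself among the 64 steps counted.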